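Start with what hangs on the reacting carbons in `C/[C:6](O)=[C:2](N)/[CH:5]=[CH:9]\N`. C6 carries a methyl group and a hydroxyl group and is drawn double-bonded to C2, which bears an amino group. C2 is joined by a single bond to C5, a carbon with one hydrogen, and C5 is drawn double-bonded to C9, which has one hydrogen and a second amino group. The four carbons make up a chain of two double bonds linked by a single bond, with C6 and C9 as its ends.

The product `C[C@:6]1(O)[C@H:9](N)[CH:5]=[C:2]1N` shows what has to happen. C6-C9 forms, so the chain closes on itself to a carbocycle. C6-C2 drops to a single bond, C2-C5 rises to a double bond, and C5-C9 drops to a single bond. C6 and C9 each end up with four single bonds and become stereocentres, C6 still holding its methyl and hydroxyl groups, C9 its amino group and hydrogen. The whole reaction reads `C/[C:6](O)=[C:2](N)/[CH:5]=[CH:9]\N>>C[C@:6]1(O)[C@H:9](N)[CH:5]=[C:2]1N`. At the saddle point the reacting atoms form a ring of four atoms.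

What a chemist wants to know next is how high the climb to that saddle point is, how the product sits in energy against the open chain, and what number each level of theory attaches to the same question.

A word on conventions comes in at this point: energies are given in electronic energy at B3LYP-D3(BJ)/def2-SVP in the gas phase, unless something else is named, and a barrier is counted from the minimum at the reactant end of the path. For the closure of the chain the calculation finds a barrier in electronic energy above the minimum at the reactant end of the path at B3LYP-D3(BJ)/def2-SVP in the gas phase that comes to 56.9 kcal/mol. Across the step it arrives at an 11.9 kcal/mol reaction energy in electronic energy between the minima at the two ends of the path at B3LYP-D3(BJ)/def2-SVP in the gas phase.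

Now the single points. The next level in line yields a barrier in electronic energy above the minimum at the reactant end of the path at M06-2X/def2-TZVP//B3LYP-D3(BJ)/def2-SVP in the gas phase that comes to 58.4 kcal/mol. Against the geometry's own level, going from B3LYP-D3(BJ)/def2-SVP to M06-2X/def2-TZVP//B3LYP-D3(BJ)/def2-SVP, in electronic energy in the gas phase, raises the barrier, counted from the minimum at the reactant end of the path, by 1.5 kcal/mol. For reactant against product this level has an 8.0 kcal/mol reaction energy in electronic energy between the minima at the two ends of the path at M06-2X/def2-TZVP//B3LYP-D3(BJ)/def2-SVP in the gas phase.

The third level returns a barrier in electronic energy above the minimum at the reactant end of the path at ωB97M-V/def2-TZVP//B3LYP-D3(BJ)/def2-SVP in the gas phase that comes to 57.1 kcal/mol. Its value for the step from end to end is a 5.9 kcal/mol reaction energy in electronic energy between the minima at the two ends of the path at ωB97M-V/def2-TZVP//B3LYP-D3(BJ)/def2-SVP in the gas phase. As for the shift, going from B3LYP-D3(BJ)/def2-SVP to ωB97M-V/def2-TZVP//B3LYP-D3(BJ)/def2-SVP, in electronic energy in the gas phase, moves the barrier, counted from the minimum at the reactant end of the path, by 0.2 kcal/mol, which counts as about the same.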